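The bonds at stake in `O=[C:3]=[C:8](Cl)Cl.COC(OC)[CH:7]=[O:2]>>COC(OC)[C@@H:7]1[C:8](Cl)(Cl)[C:3](=O)[O:2]1` are C8-C7 and C3-O2, which form, and C8-C3 and C7-O2, each of which drops to a single bond. One partner is dichloroketene. Its C3 is the middle carbon of a run of two double bonds, with an oxygen on one side and C8 on the other, and C8 carries both chlorines and no hydrogen. The other partner is a small aldehyde. C7 is its carbonyl carbon, double-bonded to O2, and carries one hydrogen. The neighbour of C7 is a carbon with one hydrogen and two methoxy groups, an acetal carbon. The product has one new ring, four-membered, made of three carbons and one oxygen. C3 is now the carbonyl carbon of a cyclic ester, C8 a carbon with four single bonds, two of them to chlorine, and C7 a stereocentre with the acetal carbon and a hydrogen on it.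

A card (the numbers of one class's reactions, counted together) of this reaction's class rests on 43 reactions that we have computed ourselves; each is, as drawn, a [2+2] cycloaddition of a ketene with a carbonyl compound to a beta-lactone; without exception they pair dichloroketene, or a ketene with a methyl group and a further group on its end carbon, with an aliphatic aldehyde. At ωB97M-V/def2-TZVP//B3LYP-D3(BJ)/def2-SVP in the gas phase, all energies are electronic; a barrier counts from the separated molecules. Eight of ten barriers of the card lie between 14.8 kcal/mol and 26.1 kcal/mol; the median is 20.5 kcal/mol. On its own members, one left out at a time, the card's estimate errs by 3.4 kcal/mol on the mean and stays within two kcal/mol for 37% of them. Without this reaction in the count the card's median, its estimate, is 20.5 kcal/mol. This reaction's own calculation finds a barrier of 19.4 kcal/mol. The range of eight in ten of the card's barriers has this one inside it. The estimate came out 1.1 kcal/mol too high, a miss smaller than the card's mean error of 3.4 kcal/mol. At the saddle point, C8-C7 spans 2.11 Å to 2.60 Å over the card's middle eight tenths, is estimated at 2.39 Å and calculated at 2.64 Å; C3-O2 spans 1.58 Å to 2.08 Å over the card's middle eight tenths, is estimated at 1.86 Å and calculated at 1.57 Å.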